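On seeing the two structures, the forecaster thought at once of how their polar ends would pair. The reaction as drawn is `C[N-:5][N+:3]#[C:9]C(F)(F)F.CC(C)O[CH:1]=[CH2:2]>>CC(C)O[C@H:1]1[C:9](C(F)(F)F)=[N:3][N:5](C)[CH2:2]1`. As drawn, from left to right, this step is a 1,3-dipolar cycloaddition of a nitrile imine to an alkene. Partner A is `C[N-:5][N+:3]#[C:9]C(F)(F)F`, which bears N3, N5 and C9, and partner B is `[CH2:2]=[CH:1]OC(C)C`, which bears C1 and C2.

Read atom by atom, the drawing places N3 between N5 and C9 in partner A. C9 bears the trifluoromethyl group and N5 bears the methyl group. In partner B, C1 bears the isopropoxy group and C2 is the methylene end. Two bonds form, C9-C1 and N5-C2. The drawn C9-N3 triple bond drops to a double bond, and C1-C2 drops to a single bond. The ring that closes has five atoms, namely C1, C9, N3, N5 and C2.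

The forecaster reasoned that the trifluoromethyl group made C9 the electrophilic end of partner A. It reasoned that the alkoxy group made partner B nucleophilic. The forecaster concluded that this complementary polarity should make the transition state lopsided, with C9-C1 clearly shorter than N5-C2. The forecaster judged that so well-matched a pair would keep the barrier down. The forecaster argued that the reaction should release a great deal of energy; it argued too that the well-matched orbitals should bring the transition state early along the path. The forecaster pictured both forming bonds as still long at that point.

What the calculation offers can now be taken item by item, beginning with the geometry. The calculation finds a saddle point with a single imaginary frequency of 334i cm-1. Its geometry has C9-C1 at 2.39 Å at the transition state; the forecast of 2.20 Å for C9-C1 was 0.19 Å too short. The nitrogen end of the forming ring carries N5-C2 at 2.34 Å, and the forecast of 2.55 Å for N5-C2 was 0.21 Å too long. The path ends at a minimum with C9-C1 at 1.52 Å at the product end of the path and N5-C2 at 1.47 Å. Turning to the imaginary mode, of the stretching of the two forming bonds in the imaginary mode, C9-C1 makes up 38%.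

Charges are IAO charges and bond orders are Wiberg bond orders in the IAO basis, at B3LYP-D3(BJ)/def2-SVP. The two new bonds stand at a C9-C1 bond order of 0.23 at the transition state and an N5-C2 bond order of 0.25. The bonds already present in the partners keep a C9-N3 bond order of 1.98, a C1-C2 bond order of 1.60 and an N5-N3 bond order of 1.51. Measured against the whole path, C9-C1 has made 24% of its change in bond order, and N5-C2 has made 25% of its change in bond order. On average the two forming bonds stand at 25% of their change in bond order. The blind forecast that the transition state would be early holds: this is an early transition state. Across the gap between the two molecules, partner A has taken up 0.07 e of charge at the transition state, and partner B has given up 0.07 e of charge at the transition state.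

There remains the question of what all this costs. What follows is electronic energy at ωB97M-V/def2-TZVP on geometries from B3LYP-D3(BJ)/def2-SVP in the gas phase, with each barrier counted from the complex of the two partners, wherever nothing else is named. Deforming the two molecules into their saddle-point shapes is the price of entry: the electronic distortion energy of partner B at B3LYP-D3(BJ)/def2-SVP in the gas phase, 5.1 kcal/mol, is smaller than that of partner A, 13.8 kcal/mol. Against that price stands an electronic interaction energy of -15.5 kcal/mol between the two distorted partners at the transition state at B3LYP-D3(BJ)/def2-SVP in the gas phase. A continuum medium can also be placed around the structures. Going from the gas phase to a conductor-like polarizable continuum model of toluene at B3LYP-D3(BJ)/def2-SVP, in electronic energy, raises the barrier, counted from the separated molecules, by 1.1 kcal/mol. For the second medium, going from the gas phase to a conductor-like polarizable continuum model of acetonitrile at B3LYP-D3(BJ)/def2-SVP, in electronic energy, raises the barrier, counted from the separated molecules, by 1.9 kcal/mol. Over the whole path the calculation has a -63.6 kcal/mol reaction energy between the minima at the two ends of the path, in electronic energy at ωB97M-V/def2-TZVP//B3LYP-D3(BJ)/def2-SVP in the gas phase. That leaves the height of the climb from the complex. The barrier in electronic energy above the complex of the two partners in the gas phase, always with the saddle point and the minima on both sides as optimised at B3LYP-D3(BJ)/def2-SVP, comes to 11.7 kcal/mol at B3LYP-D3(BJ)/def2-SVP, 10.6 kcal/mol at B3LYP-D3(BJ)/6-31G(d), 12.3 kcal/mol at B3LYP-D3(BJ)/def2-TZVP, 16.0 kcal/mol at M06-2X/def2-TZVP and 14.5 kcal/mol at ωB97M-V/def2-TZVP. The blind forecast of 10.0 kcal/mol for the barrier in electronic energy above the complex of the two partners at ωB97M-V/def2-TZVP//B3LYP-D3(BJ)/def2-SVP in the gas phase was 4.5 kcal/mol too low.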